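I read the drawing before anything else. The reactant is `C=[CH:3][C:1](N)(O)[C:8](O)=[C:7]=O`. C1 is a saturated carbon. It carries an amino group, a hydroxyl group, the vinyl carbon C3 and the carbon C8. C8 bears a hydroxyl group of its own and is double-bonded to C7. C7 is in turn double-bonded to an oxygen, so C8 and C7 belong to a cumulated unit. C3 is the inner carbon of a vinyl group.

Now the product, `C=[CH:3][C:7](=O)/[C:8](O)=[C:1](\N)O`. There C3 is bonded to C7, and C7 is a ketone carbon. I commit to the bookkeeping. C1-C3 breaks. C7-C3 forms. C8-C7 drops to a single bond. C8-C1 rises to a double bond. The vinyl group stands on one end of a three-carbon chain in the reactant and on the other end in the product. With C3 bridging, the reacting atoms C1, C8, C7 and C3 make a ring of four.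

What would one expect from the drawing alone? The forecaster reasoned that the nitrogen and oxygen lone pairs on C1 should spread the positive character that develops there, so that giving up C3 should be cheap. It thought that C7 would be the electrophilic site of the cumulated unit and would welcome the incoming carbon. The forecaster argued that the vinyl group should migrate well, since its pi system could interact with both termini. It expected bond formation at C7 to be the less advanced of the two changes. The forecaster pictured both partial bonds as long, with the breaking bond expected to be the shorter of the two in length but further along in proportion. The forecaster judged that these helpers, and a product side expected to be well below the reactant, should keep the barrier down.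

Now the saddle point itself. How long are the two partial bonds? The calculation gives this comparison: C1-C3 at the transition state, 1.96 Å, is longer than C7-C3, 1.78 Å. On the breaking bond: the blind forecast of 2.15 Å for C1-C3 at the transition state came out 0.19 Å too long. On the forming bond: the forecast of 2.25 Å for C7-C3 came out 0.47 Å too long.

Length alone does not tell me how far a bond has changed, so I turn to bond orders. A word on what they mean: the bond orders are of Wiberg's kind, in the IAO basis and the charges are IAO charges, at B3LYP-D3(BJ)/def2-SVP on the data set's geometries. The calculation gives C1-C3 with a bond order of 0.46 at the transition state and C7-C3 with a bond order of 0.58. The two bonds of the chain I check as well, and I find C8-C7 with a bond order of 1.44 and C8-C1 with a bond order of 1.02. On how far each has come: C1-C3 has made 54% of its change in bond order, and C7-C3 has made 55% of its change in bond order. On the two changing bonds: the blind forecast that C1-C3 would be further along than C7-C3 at the transition state stays open: the calculation does not settle it. On where the saddle point stands between the two sides: the transition state is central.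

Is there charge on the ring atoms? The calculation gives C1 with a charge of 0.38 e at the transition state, C7 with a charge of 0.30 e and C3 with a charge of -0.22 e.

Only now do I ask about heights. The convention comes before any number: energies are given in electronic energy at B3LYP-D3/TZVP in the gas phase, unless something else is named, and a barrier is counted from the reactant as the data set optimised it on its own. The saddle point and the energies, at B3LYP-D3/TZVP, come from the RGD1 data set, which assigned the saddle point to this reaction with a trained classifier and reports no path followed from it at a DFT level; ours, on the data set's geometries, are the bond orders and charges, at B3LYP-D3(BJ)/def2-SVP. The data set lists this step in the opposite direction: the side told here as the reactant is the one that it lists as the product, and the barrier told here is counted from the data set's own energies of the saddle point and of that side.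

How high is the climb? The calculation gives a barrier of 44.1 kcal/mol in electronic energy at B3LYP-D3/TZVP in the gas phase (above the reactant as the data set optimised it on its own). On the barrier: the blind forecast of 28.0 kcal/mol for the barrier in electronic energy at B3LYP-D3/TZVP in the gas phase (above the reactant as the data set optimised it on its own) came out 16.1 kcal/mol too low.

How do the two sides compare? The calculation gives a reaction energy of -28.5 kcal/mol in electronic energy at B3LYP-D3/TZVP in the gas phase (between the molecules of the two sides, each as the data set optimised it on its own). For the way back the calculation gives a reverse barrier of 72.7 kcal/mol in electronic energy at B3LYP-D3/TZVP in the gas phase (above the product as the data set optimised it on its own).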